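`COC(=O)[C:9](C)=[N+:7]=[N-:4].COC[C:1](C)=[S:5]`

We begin with the ring on the board. The reacting atoms form a ring of five: C9, N7 and N4 from one molecule, C1 and S5 from the other. The whole reaction as drawn is `COC(=O)[C:9](C)=[N+:7]=[N-:4].COC[C:1](C)=[S:5]>>COC[C@@:1]1(C)[N:4]=[N:7][C@:9](C)(C(=O)OC)[S:5]1`. As drawn, from left to right, this step is a 1,3-dipolar cycloaddition of a diazo compound to a thiocarbonyl group.

On the left stands `COC(=O)[C:9](C)=[N+:7]=[N-:4]`. Its C9 bears a methyl group and the ester group, and the chain runs on from C9 through N7, which carries the positive formal charge, to N4, which carries the negative one. Beside it stands `COC[C:1](C)=[S:5]`, where C1 bears a methyl group and a methoxymethyl group and is double-bonded to S5.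

Now let us read the right-hand side of the drawing. S5 is bonded to both C9 and C1, N4 is bonded to C1, and N7 links N4 to C9, so a ring closes. The ester group and the methyl group are still on C9, and the methoxymethyl group and the methyl group are still on C1. Two bonds form: C9-S5 is one new bond and N4-C1 the other. C9-N7 drops to a single bond, and S5-C1 drops to a single bond.

We fix our conventions now, so that we can walk the path from the reactant end: unless the sentence names something else, read every energy as electronic energy at B3LYP-D3(BJ)/def2-SVP in the gas phase and every barrier as measured from the complex of the two partners. For the bonds, by bond order is meant the Wiberg bond order in the IAO basis, by charge the IAO charge.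

Let us put a finger on C9 and S5, and on N4 and C1, where the point at 3% of the stretch of the path in which the bonds change has an electronic energy at B3LYP-D3(BJ)/def2-SVP in the gas phase of 3.5 kcal/mol above the complex of the two partners, with 2.87 Å for C9-S5 (bond order 0.05), 2.68 Å for N4-C1 (0.06).

Where does the transition state lie? The transition state comes at 48% of the stretch of the path in which the bonds change. In the calculation the climb to this saddle point comes out as a barrier of 9.4 kcal/mol above the complex of the two partners, in electronic energy at B3LYP-D3(BJ)/def2-SVP in the gas phase. Right beside it stands a barrier of 10.9 kcal/mol above the complex of the two partners, in electronic energy at ωB97M-V/def2-TZVP//B3LYP-D3(BJ)/def2-SVP in the gas phase. The non-reacting carbonyl group on C9 is s-trans at this saddle point, its oxygen on the side of its bond to C9 away from the double bond C9-N7.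

How far have the two forming bonds come at this saddle point? At the transition state the two forming bonds stand, on average, at 34% of their change in bond order; under 40% counts as early and over 60% as late, so it is early; the per cent of the stretch measures something else, the place on the way. Which of the two new bonds has come further there? N4-C1 and C9-S5 are about equally far along at the transition state. And over the whole stretch, do N4-C1 and C9-S5 change together, or one after the other? Along the path N4-C1 and C9-S5 change together. The path runs in one stage.

Let us look once more at C9-S5 and N4-C1, where the point at 51% of the stretch of the path in which the bonds change has an electronic energy at B3LYP-D3(BJ)/def2-SVP in the gas phase of 9.3 kcal/mol above the complex of the two partners, with 2.44 Å for C9-S5 (bond order 0.35), 2.10 Å for N4-C1 (0.39). The point at 51% of that stretch is not the path's end: its energy stands 26.0 kcal/mol above the minimum at the product end of the path. The calculation gives a reaction energy of -16.7 kcal/mol between the minima at the two ends of the path, in electronic energy at B3LYP-D3(BJ)/def2-SVP in the gas phase. For steps of this kind the more reliable ωB97M-V/def2-TZVP puts the reaction energy about 8 kcal/mol lower than B3LYP-D3(BJ)/def2-SVP does, which would make it about -25 kcal/mol for this step.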